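At the reactant end of the path, before any bond has started to change, the two molecules share no bond, and the whole change is drawn as `COc1ccc(/[CH:2]=[N+:7](/C)[O-:9])cc1.FC(F)(F)[C:1]#[CH:4]>>COc1ccc([C@H:2]2[N:7](C)[O:9][CH:4]=[C:1]2C(F)(F)F)cc1`. The step drawn here, read from left to right, is a 1,3-dipolar cycloaddition of a nitrone to an alkyne.

The nitrone `COc1ccc(/[CH:2]=[N+:7](/C)[O-:9])cc1` holds its reacting atoms in a row of three: C2, N7 and O9. C2 is a carbon with one hydrogen, double-bonded to N7, and it carries a benzene ring with a methoxy group at the position opposite. N7 carries a methyl group and the formal positive charge. O9 is bonded to N7 alone and carries the formal negative charge. The alkyne `[CH:4]#[C:1]C(F)(F)F` brings two reacting atoms, C1 and C4, joined by a triple bond. C1 carries the trifluoromethyl group, with its three fluorines, and C4 carries one hydrogen. The two ends of this alkyne differ, so the way the two molecules pair up is a matter of which end meets which.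

The drawing settles that. C2-C1 forms, joining the carbon with the benzene ring to the carbon with the trifluoromethyl group. O9-C4 forms, joining the oxygen to the carbon with the hydrogen. Those are the two new bonds. C2-N7 drops to a single bond, and C1-C4 drops to a double bond. N7-O9 is drawn as a single bond on both sides of the arrow. The formal charges on N7 and O9 are gone from the drawing of the product.

In the product `COc1ccc([C@@H:2]2[C:1](C(F)(F)F)=[CH:4][O:9][N:7]2C)cc1`, C2 is bonded to N7 and C1, O9 to N7 and C4, and C1 to C4. The methyl group stays on N7, the trifluoromethyl group stays on C1, and the hydrogen stays on C4. The benzene ring with its methoxy group stays on C2, which now has four different neighbours: the benzene ring, its hydrogen, N7 and C1.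

Between the two ends lies the saddle point, where C2, N7, O9, C4 and C1 form a ring of five atoms. The path of the calculation runs from that point down to both ends, and the question for this step is how far its two new bonds have come there.

Energies are electronic, at B3LYP-D3(BJ)/def2-SVP in the gas phase, counted from the complex of the two partners; how far a bond has come means the share made of its change in Wiberg bond order between the path's two ends. This step's barrier is 14.1 kcal/mol and its reaction energy -42.9 kcal/mol. At the saddle point C2-C1 measures 2.30 Å (bond order 0.27) and O9-C4 measures 1.97 Å (bond order 0.39). There the two forming bonds have come 31% of their way on the mean; in its class, 223 steps computed alike, the median is 31% and eight of ten lie between 28% and 33%: this step lies inside that span. Up to a reaction energy of -43.3 kcal/mol, their median, these steps make up the more downhill half, with saddle points at a median of 29%; the other half at 32%: in this class the bonds have come less far at the saddle points of the more downhill steps; this step is of the less downhill half. Taken class by class, 87 classes computed alike: the classes' saddle points lie at a median of 27% in the third with the most downhill median reaction energies (-107.9 kcal/mol to -31.5 kcal/mol), 39% in the middle third, 51% in the third at the uphill end (-9.5 kcal/mol to +39.7 kcal/mol); this step's class, at -43.3 kcal/mol, belongs to the first third; for related steps textbooks know this direction, the more downhill the earlier the saddle point, as the Hammond postulate.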